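`C[C:8]1=[N:3][C:4](=O)[CH:6]=N1`

C8 bears a methyl group, C4 a carbonyl oxygen and C6 one hydrogen in the step `C[C:8]1=[N:3][C:4](=O)[CH:6]=N1>>C[C:8]1([N:3]=[C:4]=O)N=[CH:6]1`. The class of this step gathers steps that start from one molecule, drawn from two public data sets and recomputed at one level, in each of which, as here, a carbon-carbon bond forms, a carbon-carbon bond breaks, a carbon-nitrogen single bond becomes a double bond and a carbon-nitrogen double bond becomes a single bond. Of a structure only the changing bonds, and which of them have an atom in common, decide on membership; 10 non-hydrogen atoms is the largest member's size. The reactant is a five-membered ring built from C8, N3, C4, C6 and a fifth atom, an unlabelled nitrogen. Within this ring, C8 carries a double bond to N3 and a single bond to the unlabelled nitrogen, while C6 carries a double bond to that same nitrogen and a single bond to C4. N3 lies between C8 and C4 and bears no hydrogen. C4 is the carbonyl carbon, joined to N3, C6 and its oxygen. C8 and C6 are not bonded to each other in the reactant; the unlabelled nitrogen links them. In the step, the new bond C8-C6 forms and C4-C6 breaks. C4-N3 rises to a double bond, and C8-N3 drops to a single bond. At the saddle point, the reacting atoms C8, N3, C4 and C6 form a ring of four atoms. The product holds a new three-membered ring of C8, C6 and the unlabelled nitrogen. C8 now bears an isocyanate group through N3, and C4 bears two double bonds, one to N3 and one to oxygen. One level throughout, B3LYP-D3(BJ)/def2-SVP, gas phase, geometries and harmonic frequencies included; in this class one molecule passes through the saddle point; each barrier is taken from the minimum at the reactant end of the path. Vibrations keep half a quantum each even at absolute zero: the zero-point energy; its change on the way to the saddle point goes into the barrier. This step's barrier is 68.6 kcal/mol in electronic energy and 65.3 kcal/mol with zero-point energy: a correction of -3.3 kcal/mol. Over 139 counted steps of the class: a median correction of -2.6 kcal/mol, -3.7 kcal/mol to -1.7 kcal/mol for four in five; this step's correction lies inside that range. The rule to carry over: electronic barrier less 2.6 kcal/mol gives the barrier with zero-point energy, within 1.1 kcal/mol for at least four in five counted steps. On this step the rule predicts 66.0 kcal/mol, the calculation finds 65.3 kcal/mol, 0.7 kcal/mol away, inside the margin.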